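`C[C:1](C)=[N+:6](C1CC1)[BH3-:9]>>C[CH:1](C)[N:6](C1CC1)[BH2:9]`

`C[C:1](C)=[N+:6](C1CCCC1)[BH3-:9]>>C[CH:1](C)[N:6](C1CCCC1)[BH2:9]`

The two reactions drawn here belong to one class: read from left to right, each is a hydride shift from boron to carbon in the Lewis adduct of a borane and an imine.

The single change between the two structures is one ring: the cyclopropyl member carries a saturated carbon ring of three atoms, and the cyclopentyl member carries a saturated carbon ring of five atoms in its place. In both members this ring is joined through one of its carbons to N6. The reactant in each case is a Lewis adduct. N6 bears a positive formal charge and is double-bonded to C1, which carries two methyl groups. N6 is also bonded to B9, which bears a negative formal charge and three hydrogens, H9 among them. In both reactions the H9-C1 bond forms, the B9-H9 bond breaks, and C1-N6 drops to a single bond. The changed group sits on N6, an atom that loses one of its bonds to C1 as drawn, and N6 stands next to both C1 and B9. Each product is a neutral aminoborane with no formal charges drawn. Its C1 bears the former H9 and two methyl groups, forming an isopropyl group on N6, and its B9 bears two hydrogens and remains bonded to N6, which still carries the ring.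

Which barrier is the lower is said only for gaps over 1.0 kcal/mol; the barriers are told in electronic energy, in the gas phase; both levels are asked on one set of geometries, optimised at B3LYP-D3(BJ)/def2-SVP; for either member a barrier is the height above the reactant at its lowest located minimum.

At B3LYP-D3(BJ)/def2-SVP the calculation gives 25.4 kcal/mol for the cyclopropyl member and 26.9 kcal/mol for the cyclopentyl member; between the two lies a gap of 1.5 kcal/mol, the cyclopropyl member being the lower.

At ωB97M-V/def2-TZVP, the cyclopropyl member has a barrier of 23.8 kcal/mol and the cyclopentyl member one of 25.1 kcal/mol; between the two lies a gap of 1.3 kcal/mol, the cyclopropyl member being the lower.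

Going from B3LYP-D3(BJ)/def2-SVP to ωB97M-V/def2-TZVP, the barrier of the cyclopropyl member moves by -1.6 kcal/mol, that of the cyclopentyl member by -1.8 kcal/mol; the cyclopentyl member's barrier less the cyclopropyl member's makes a gap of +1.5 kcal/mol before the change and of +1.3 kcal/mol after, a move of 0.2 kcal/mol.

Over 115 counted pairs, made of 80 reactions of this class, a single barrier moves by a median of 0.7 kcal/mol, the gap of a pair by a median of 0.8 kcal/mol, signs left aside; eight of ten gaps keep within 1.5 kcal/mol; the order that is called at B3LYP-D3(BJ)/def2-SVP, in 75 pairs, stands at ωB97M-V/def2-TZVP in 65, is turned round in none and is too close to call in 10; the count holds this pair too.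

With a further pair of the class in view, the gap at ωB97M-V/def2-TZVP is estimated as the gap at B3LYP-D3(BJ)/def2-SVP, plus or minus 1.5 kcal/mol in eight cases of ten; the barriers themselves move no further in this class: 0.7 kcal/mol in the median against 0.8 kcal/mol; these numbers leave aside how near either level comes to the truth.

For this pair the gap's move is 0.2 kcal/mol: within the 1.5 kcal/mol of eight in ten; the order of the two holds, with the cyclopropyl member the lower at B3LYP-D3(BJ)/def2-SVP as at ωB97M-V/def2-TZVP.

How often such an estimate holds was counted on some computed cases of the class; for further cases it may hold less often.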